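Let us start with what both reactions share. The diene `C=CC=C` is the same in each, and its partner always has an aldehyde group on a methylene group, with a furyl ring on that methylene. Here is the 3-furyl reaction on the board, `[CH2:1]=[CH:4][CH:5]=[CH2:7].c1cc(C[CH:9]=[O:3])co1>>c1cc(C[C@@H:9]2[CH2:1][CH:4]=[CH:5][CH2:7][O:3]2)co1`, and here is the 2-furyl one, `[CH2:1]=[CH:4][CH:5]=[CH2:7].c1coc(C[CH:9]=[O:3])c1>>c1coc(C[C@@H:9]2[CH2:1][CH:4]=[CH:5][CH2:7][O:3]2)c1`.

C1 and C7 are the two ends of the diene, C9 is the aldehyde carbon and O3 is its oxygen. Two bonds form, C1-C9 and C7-O3, and a ring of six atoms closes with O3 in it. C9-O3 drops to a single bond, C1-C4 and C5-C7 drop to single bonds, and C4-C5 rises to a double bond.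

Now for the one change, which is where the ring is attached. In the 2-furyl member the ring oxygen is next to the attachment carbon; in the 3-furyl member one ring carbon stands between them. The change sits on no reacting atom and on no neighbour of one: the methylene group stands between C9 and the ring.

We have three questions on the board. How high is the barrier in each member? Does the shift of the attachment point show up at the transition state? And where does each reaction end?

We begin with the barriers, and energies are given in electronic energy at ωB97M-V/def2-TZVP//B3LYP-D3(BJ)/def2-SVP in the gas phase and a barrier is counted from the separated molecules, unless something else is named. Across this one change, going from the 2-furyl member to the 3-furyl member raises the barrier in electronic energy above the separated molecules at ωB97M-V/def2-TZVP//B3LYP-D3(BJ)/def2-SVP in the gas phase by 1.5 kcal/mol, from 23.2 kcal/mol to 24.7 kcal/mol.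

Next we look at each transition state. In the 2-furyl member the reacting atoms form a ring of six atoms, endo. In the 3-furyl member they form a ring of six atoms, endo.

C9 is the reacting atom that carries the chain. The bond to ask about is C1-C9, and then C7-O3, at the oxygen of that carbonyl group. How far has each come, and what charges do the reacting atoms carry? For these questions, by bond order is meant the Wiberg bond order in the IAO basis, by charge the IAO charge, at B3LYP-D3(BJ)/def2-SVP. For the position along the path, the transition state is central in both members. Setting the two structures side by side, the two members are about the same in the mean share of their change in bond order that the two forming bonds have made, the charge on C1, the charge on C7, the charge on C9, the charge on O3 and the synchronicity, all at the transition state.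

Now we go to the far end of the path, where the new ring is in place. There, the reaction energy in electronic energy between the separate, relaxed molecules of the two sides at ωB97M-V/def2-TZVP//B3LYP-D3(BJ)/def2-SVP in the gas phase for the 2-furyl member, -29.4 kcal/mol, is lower than that for the 3-furyl member, -28.2 kcal/mol.

Another pair of barriers belongs on the board, from the method that supplied the geometries: the barrier in electronic energy above the separated molecules at B3LYP-D3(BJ)/def2-SVP in the gas phase for the 2-furyl member, 18.3 kcal/mol, and that for the 3-furyl member, 19.2 kcal/mol, are about the same.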